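In `C1CC1[N+:8]([CH-:3][CH:1]=[CH2:9])=[CH2:6]>>C1CC1[N:8]1[CH:3]=[CH:1][CH2:9][CH2:6]1`, N8 bears a cyclopropyl group and stands next to the reacting carbon C6, a methylene end. The step drawn here, read from left to right, is a 1,5-electrocyclisation of a C-vinyl azomethine ylide. The reactant, `[CH2:9]=[CH:1][CH-:3][N+:8](=[CH2:6])C1CC1`, is an open chain of five atoms running from C6 to C9. C6 is double-bonded to N8, which carries the formal positive charge. N8 is also bonded to C3, which carries the formal negative charge and one hydrogen. C3 is bonded to C1, and C1 is double-bonded to C9, the other reacting carbon, also a methylene end. The product, `[CH:1]1=[CH:3][N:8](C2CC2)[CH2:6][CH2:9]1`, is neutral and contains a five-membered ring made of N8, C3, C1, C9 and C6. C6-C9 is the new bond, and it closes this ring. C3-C1 rises to a double bond. N8-C6 drops to a single bond, as does C1-C9. No bond of the reactant breaks. By reaction energy is meant the difference between the reactant and the product, each at its lowest located minimum; the energies are electronic, in the gas phase; one set of geometries, optimised at B3LYP-D3(BJ)/def2-SVP, serves both levels. This step's reaction energy reads -38.5 kcal/mol at B3LYP-D3(BJ)/def2-SVP and -45.8 kcal/mol at ωB97M-V/def2-TZVP; the shift is -7.3 kcal/mol. Over 124 counted steps of this class, the median shift is -6.4 kcal/mol, with eight of ten between -8.1 kcal/mol and -3.9 kcal/mol; among those counted, this step lies inside that span. On a further step of the class, take 6.4 kcal/mol off the value at B3LYP-D3(BJ)/def2-SVP, and the result estimates that step's reaction energy at ωB97M-V/def2-TZVP, with a margin of 2.5 kcal/mol, as far as that span reaches from the median; it is the shift's spread that the margin measures: how near either level comes to the true value is another matter. This step by the rule: -38.5 kcal/mol less 6.4 kcal/mol comes to -44.9 kcal/mol; the calculation at ωB97M-V/def2-TZVP has -45.8 kcal/mol, a gap of 0.9 kcal/mol, inside the margin.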